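At the reactant end of the path there are two separate molecules, `[O-:8][N+:3]#[C:5]C(F)(F)F` and `C/[CH:4]=[CH:2]\c1ccncc1`. One of them has C5 carrying the trifluoromethyl group and joined by a triple bond to N3, and N3 is joined in turn to O8. N3 bears a formal positive charge and O8 a formal negative one. In the other molecule, C4 and C2 are joined by a double bond; C4 carries a methyl group and C2 a pyridine ring.

The reaction as drawn joins the two: `FC(F)(F)[C:5]#[N+:3][O-:8].C/[CH:4]=[CH:2]\c1ccncc1>>C[C@@H:4]1[O:8][N:3]=[C:5](C(F)(F)F)[C@@H:2]1c1ccncc1`

As drawn, from left to right, this step is a 1,3-dipolar cycloaddition of a nitrile oxide to an alkene.

On the right of the drawing stands a ring of five atoms, O8, N3, C5, C2 and C4, and the formal charges are gone. Two bonds form, C5-C2 and O8-C4. C2-C4 drops to a single bond. C5-N3 is drawn triple on the left and double on the right. The methyl group stays on C4, the pyridine ring on C2 and the trifluoromethyl group on C5.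

Energies and bond orders enter from here on. The setting, unless another is named: electronic energy, B3LYP-D3(BJ)/def2-SVP, the gas phase, with a barrier measured from the complex of the two partners; bond orders are Wiberg bond orders in the IAO basis.

The pairs to watch are C5 with C2 and O8 with C4, each pair unbonded at the reactant end. What lengths and bond orders do C5-C2 and O8-C4 have near the start of the stretch in which they change? Once 3% of the stretch of the path in which the bonds change lies behind, the electronic energy at B3LYP-D3(BJ)/def2-SVP in the gas phase has come to 9.9 kcal/mol above the complex of the two partners; C5-C2 measures 2.51 Å (bond order 0.06), O8-C4 measures 2.66 Å (0.05).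

Where does the transition state lie? The transition state is reached at 30% of the stretch of the path in which the bonds change. Judged by how far the bond changes have come at the transition state, 25% on average (under 40% early, over 60% late), the transition state is early; the per cent of the stretch says where it lies on the way, which is another measure. The path runs in one stage.

How high is this transition state? The calculation finds a 14.8 kcal/mol barrier at B3LYP-D3(BJ)/def2-SVP in the gas phase, in electronic energy, above the complex of the two partners, and a second level of theory gives a 17.1 kcal/mol barrier at ωB97M-V/def2-TZVP//B3LYP-D3(BJ)/def2-SVP in the gas phase, in electronic energy, above the complex of the two partners.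

Now back to the two new bonds, which close the ring of O8, N3, C5, C2 and C4. What lengths and bond orders do C5-C2 and O8-C4 reach towards the close of the stretch? Once 96% of the stretch of the path in which the bonds change lies behind, the electronic energy at B3LYP-D3(BJ)/def2-SVP in the gas phase has come to 28.7 kcal/mol below the complex of the two partners; C5-C2 measures 1.57 Å (bond order 0.94), O8-C4 measures 1.66 Å (0.81). The point at 96% of that stretch is not the path's end: its energy stands 12.0 kcal/mol above the minimum at the product end of the path. The step as a whole carries a reaction energy of -40.7 kcal/mol at B3LYP-D3(BJ)/def2-SVP in the gas phase, in electronic energy, between the minima at the two ends of the path. With the geometries unchanged, a better level, ωB97M-V/def2-TZVP, gives this step a reaction energy of -51.0 kcal/mol.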